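Notes to self on one saddle point. On the alkyne `[CH:4]#[C:9]C(C)(C)c1ccc(F)cc1`, the terminal carbon C4 carries one hydrogen, and C9 is joined to a quaternary carbon with two methyl groups and a para-fluorophenyl ring on it. On the other molecule, `C[S:6][OH:7]`, sulfur S6 carries a methyl group and O7, and O7 carries the hydrogen H7. The reaction as drawn: `CC(C)(c1ccc(F)cc1)[C:9]#[CH:4].C[S:6][OH:7]>>CC(C)(c1ccc(F)cc1)/[CH:9]=[CH:4]/[S@:6](C)=[O:7]`. Reading the two sides against each other, C4-S6 forms, C9-H7 forms and O7-H7 breaks. So the hydrogen leaves oxygen for the inner alkyne carbon, and sulfur ends up on the terminal one. The step drawn here, read from left to right, is a syn addition of a sulfenic acid to an alkyne over five centres, giving the vinyl sulfoxide.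

The saddle point and the minima on both sides were optimised at B3LYP-D3(BJ)/def2-SVP in the gas phase; each other level in these notes is a single point on those structures. What I want to pin down: how high is the barrier at each level, and how far apart do the levels put it? What does the reaction energy come to at each? Unless something else is named, an energy here is an electronic energy at B3LYP-D3(BJ)/def2-SVP in the gas phase and a barrier is counted from the separated molecules.

Shifts next, one level at a time, the names taken in alphabetical order. In the calculation, going from B3LYP-D3(BJ)/def2-SVP to M06-2X/6-31G(d)//B3LYP-D3(BJ)/def2-SVP, in electronic energy in the gas phase, raises the barrier, counted from the separated molecules, by 5.9 kcal/mol. Next in line, going from B3LYP-D3(BJ)/def2-SVP to PBE0-D3(BJ)/def2-TZVP//B3LYP-D3(BJ)/def2-SVP, in electronic energy in the gas phase, lowers the barrier, counted from the separated molecules, by 1.7 kcal/mol. For the third name, going from B3LYP-D3(BJ)/def2-SVP to ωB97M-V/def2-TZVP//B3LYP-D3(BJ)/def2-SVP, in electronic energy in the gas phase, raises the barrier, counted from the separated molecules, by 5.9 kcal/mol. And for the fourth, going from B3LYP-D3(BJ)/def2-SVP to ωB97X-D/def2-TZVP//B3LYP-D3(BJ)/def2-SVP, in electronic energy in the gas phase, raises the barrier, counted from the separated molecules, by 5.6 kcal/mol.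

Now the barriers themselves, in the same order of names, with the geometry's own level at the front. One set of structures, the saddle point and the minima on both sides as optimised at B3LYP-D3(BJ)/def2-SVP, gives a barrier in electronic energy above the separated molecules in the gas phase of 9.1 kcal/mol at B3LYP-D3(BJ)/def2-SVP, 15.0 kcal/mol at M06-2X/6-31G(d), 7.4 kcal/mol at PBE0-D3(BJ)/def2-TZVP, 15.0 kcal/mol at ωB97M-V/def2-TZVP and 14.7 kcal/mol at ωB97X-D/def2-TZVP.

Last, the two ends of the step, taken in that same order. Computed from the same structures, the step comes with a -26.3 kcal/mol reaction energy at B3LYP-D3(BJ)/def2-SVP in the gas phase, in electronic energy, between the separate, relaxed molecules of the two sides. The next name carries a -26.0 kcal/mol reaction energy at M06-2X/6-31G(d)//B3LYP-D3(BJ)/def2-SVP in the gas phase, in electronic energy, between the separate, relaxed molecules of the two sides. Then comes a -37.7 kcal/mol reaction energy at PBE0-D3(BJ)/def2-TZVP//B3LYP-D3(BJ)/def2-SVP in the gas phase, in electronic energy, between the separate, relaxed molecules of the two sides. After that stands a -31.1 kcal/mol reaction energy at ωB97M-V/def2-TZVP//B3LYP-D3(BJ)/def2-SVP in the gas phase, in electronic energy, between the separate, relaxed molecules of the two sides. The list closes with a -32.9 kcal/mol reaction energy at ωB97X-D/def2-TZVP//B3LYP-D3(BJ)/def2-SVP in the gas phase, in electronic energy, between the separate, relaxed molecules of the two sides.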